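In `[CH2:9]=[O+:3][O-:2].Fc1c(F)c(F)c(C[OH:7])c(F)c1F>>Fc1c(F)c(F)c(C[O:7][CH2:9][O:3][OH:2])c(F)c1F`, C9-O7 and O2-H7 have to be made and O7-H7 has to be broken. As drawn, from left to right, this step is an addition of the O-H bond of a single water or alcohol molecule across a carbonyl oxide, computed in the gas phase.

The carbonyl oxide `[CH2:9]=[O+:3][O-:2]` is a chain of three heavy atoms. C9 is a methylene carbon, joined by a double bond to O3. O3 carries a formal positive charge and is joined by a single bond to O2, the terminal atom, which carries a formal negative charge. The alcohol `[OH:7]Cc1c(F)c(F)c(F)c(F)c1F` is a benzyl alcohol with a six-membered benzene ring. Five of the ring carbons carry fluorine. The sixth carries a methylene group, and that methylene carbon carries O7, with H7 on O7.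

The product `[OH:2][O:3][CH2:9][O:7]Cc1c(F)c(F)c(F)c(F)c1F` is one molecule with no formal charges. Reading out from the ring, its chain runs through the ring's methylene carbon to O7, then to C9, O3, O2 and H7. O7 is now an ether oxygen, with a carbon on each side. C9 stands between two oxygens, O7 and O3, and C9-O3 drops to a single bond. H7 passes from O7 to O2, which makes the end of the chain a hydroperoxide group.

By reaction energy is meant the difference between the separate, relaxed molecules of the two sides; one set of geometries, optimised at B3LYP-D3(BJ)/def2-SVP, serves both levels; the energies are electronic, in the gas phase. The reaction energy of this step is -56.4 kcal/mol at M06-2X/def2-TZVP, -54.8 kcal/mol at ωB97M-V/def2-TZVP: a shift of +1.6 kcal/mol. In this class, with 95 steps counted, shifts run from +0.5 kcal/mol to +2.2 kcal/mol in eight cases of ten, with a median of +1.6 kcal/mol; among those counted, this step lies inside that span. As to a further step of the class, the reaction energy at ωB97M-V/def2-TZVP is estimated as the one at M06-2X/def2-TZVP plus 1.6 kcal/mol, give or take 1.1 kcal/mol, as far as that span reaches from the median; that margin is on the change of level alone. Worked on this step, -56.4 kcal/mol plus 1.6 kcal/mol makes -54.8 kcal/mol: the value at ωB97M-V/def2-TZVP, to the tenth.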